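The step `O=[c:3]1[o:7][n:8][c:1](-[c:6]2ccc(-c3ccccc3F)nc2)[o:4]1>>O=[C:3]=[O:7].Fc1ccccc1-c1cc[c:6]([N:8]=[C:1]=[O:4])cn1` makes one new bond, C6-N8, and breaks three, C6-C1, N8-O7 and C3-O4. The reactant `O=[c:3]1[o:7][n:8][c:1](-[c:6]2ccc(-c3ccccc3F)nc2)[o:4]1` is built on a five-membered ring that bears a carbonyl oxygen and a pyridine ring, and the pyridine ring carries the fluorophenyl group. The ring with the carbonyl oxygen runs C1, O4, C3, O7, N8; the carbonyl oxygen stands on C3, and C6 of the pyridine ring stands on C1. C3 leaves with O7 as `O=[C:3]=[O:7]`, and C1 and O4 stay on N8 in `[O:4]=[C:1]=[N:8][c:6]1ccc(-c2ccccc2F)nc1`, where C6 is joined to N8. C1-O4 rises to a double bond, and so does O7-C3. As drawn, from left to right, this step is a loss of carbon dioxide from a dioxazolone to an isocyanate (the Lossen type). How high does this step stand? What does the word barrier mean for it, once the electronic energy gives way to quantities with vibrations in them? And from which minimum does the count start?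

Unless something else is named, an energy here is an electronic energy at ωB97M-V/def2-TZVP on geometries from B3LYP-D3(BJ)/def2-SVP in the gas phase, and a barrier is counted from the reactant at its lowest located minimum. The bare electronic figure for the saddle point is a 44.7 kcal/mol barrier in electronic energy above the reactant at its lowest located minimum at ωB97M-V/def2-TZVP//B3LYP-D3(BJ)/def2-SVP in the gas phase. The ladder of energies starts there. Zero-point energy brings a 41.5 kcal/mol barrier in electronic energy with zero-point energy above the reactant at its lowest located minimum at ωB97M-V/def2-TZVP//B3LYP-D3(BJ)/def2-SVP in the gas phase. Enthalpy is the next rung, with a 42.3 kcal/mol barrier in enthalpy above the reactant at its lowest located minimum at ωB97M-V/def2-TZVP//B3LYP-D3(BJ)/def2-SVP in the gas phase. The free energy stands at a 40.3 kcal/mol barrier in free energy (harmonic, 1 atm) above the reactant at its lowest located minimum at ωB97M-V/def2-TZVP//B3LYP-D3(BJ)/def2-SVP in the gas phase. Going from electronic energy to free energy (harmonic, 1 atm) at B3LYP-D3(BJ)/def2-SVP in the gas phase lowers the barrier, counted from the reactant at its lowest located minimum, by 4.4 kcal/mol. The treatment of low modes after Grimme gives each vibration an entropy between that of a harmonic oscillator and that of a free rotor, closer to the rotor the softer the vibration, while zero-point energy and enthalpy stay harmonic. This treatment gives a 40.7 kcal/mol barrier in free energy (low modes after Grimme, 1 atm) above the reactant at its lowest located minimum at ωB97M-V/def2-TZVP//B3LYP-D3(BJ)/def2-SVP in the gas phase. The last choice is the standard state. Harmonic modes then give a 40.3 kcal/mol barrier in free energy (harmonic, 1 M) above the reactant at its lowest located minimum at ωB97M-V/def2-TZVP//B3LYP-D3(BJ)/def2-SVP in the gas phase. Low modes after Grimme then give a 40.7 kcal/mol barrier in free energy (low modes after Grimme, 1 M) above the reactant at its lowest located minimum at ωB97M-V/def2-TZVP//B3LYP-D3(BJ)/def2-SVP in the gas phase.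

Where does the count start? The minimum at the reactant end of the path is a starting point of its own, and from it the climb comes out as a 44.4 kcal/mol barrier in electronic energy above the minimum at the reactant end of the path at ωB97M-V/def2-TZVP//B3LYP-D3(BJ)/def2-SVP in the gas phase.

The step ends with a -41.3 kcal/mol reaction energy in electronic energy between the minima at the two ends of the path at ωB97M-V/def2-TZVP//B3LYP-D3(BJ)/def2-SVP in the gas phase. Beside it stands a -46.3 kcal/mol reaction energy in electronic energy between the minima at the two ends of the path at B3LYP-D3(BJ)/def2-SVP in the gas phase.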